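`Nc1nc2ccccc2[c:4]([CH:7]2[CH2:1][CH2:8][N:3]([C:6](C3CCCCC3)=[O:5])[CH2:2][CH2:9]2)n1`

The part that moves is the piperidine ring C1-C8-N3-C2-C9-C7 of this molecule: `Nc1nc2ccccc2[c:4]([CH:7]2[CH2:1][CH2:8][N:3]([C:6](C3CCCCC3)=[O:5])[CH2:2][CH2:9]2)n1`. What happens here is a piperidine ring leaving its chair. Its substituents sit at opposite ends of the ring: N3 carries the carbonyl carbon C6, which bears oxygen O5 and a cyclohexyl ring, and C7 carries, through C4, a quinazoline with an amino group. The source of geometries and energies is the neural network potential OrbMol v2.

The forecaster began from the acyl group on N3, reasoning that the amide held that nitrogen nearly planar, with C6 and O5 in its plane, and that the chair was already flattened there. The ring was judged somewhat easier to distort than cyclohexane, and the flattened stretch of the transition state was placed around N3, where planarity cost little, which took the barrier a little below the carbocyclic value. The forecaster also put the twist-boat a little lower than in cyclohexane, reasoning that eclipsing about C8-N3 and C2-N3 was weaker at a planar nitrogen. The cyclohexyl group on C6 was judged too remote to do anything but ride along, and with no ring substituents beside N3 the amide was taken to stay conjugated, perhaps with some twisting. The quinazoline was held pseudo-equatorial, yet its flanking ring nitrogen and peri hydrogen made rotation about C7-C4 sensitive, and the forecaster charged a small penalty for distortion at C7 that offset part of the relief from the amide.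

In the chair, C4 on C7 is equatorial. The potential was trained to reproduce ωB97M-V/def2-TZVPD. From the chair the ring goes over to a twist-boat. The total of the bond angles around N3 reads 360° at the transition state, against about 360° in the chair and about 360° in the twist-boat. The tilt about N3-C6, counted from flat, measures about 5° at the transition state. The measure is electronic energy in the gas phase, the zero the starting minimum. The path crosses a saddle point 7.5 kcal/mol above the start. Only one starting conformer was followed. The forecast of 9.5 kcal/mol for the barrier was 2.0 kcal/mol too high. The end lies 4.9 kcal/mol above the start. The calculation gives 2.6 kcal/mol for the reverse step. For end minus start the guess was 4.5 kcal/mol, 0.4 kcal/mol too low. This is the first leg of a ring inversion; the way on to the other chair was not computed.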